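Let me start with what the forecaster could see, and what it could not. It had the drawn structures and the bonds that change, and it had no number from the calculation. You stand in the same place now, so look at the step as drawn: `O=C1CC[N+:2](=[CH2:8])[N-:9]1.COC(=O)OC[C:6]#[CH:1]>>COC(=O)OC[C:6]1=[CH:1][N:9]2C(=O)CC[N:2]2[CH2:8]1`. The step drawn here, read from left to right, is a 1,3-dipolar cycloaddition of an azomethine imine to an alkyne. Partner A is `[CH2:8]=[N+:2]1CCC(=O)[N-:9]1`, which bears N2, C8 and N9, and partner B is `[CH:1]#[C:6]COC(=O)OC`, which bears C1 and C6.

What can you read off the drawing? In partner A, C8 is a methylene carbon joined by a double bond to N2, and N2 carries the positive charge. N9 carries the negative charge and stands next to the carbonyl carbon of the ring. In partner B, C1 is the terminal carbon of the triple bond and C6 the internal one, and C6 carries the methylene group that leads to the carbonate. Which bonds must change? Two bonds form, C8-C6 and N9-C1. C8-N2 drops to a single bond, and the triple bond between C6 and C1 ends as a double bond in the product. The new ring holds C6, C1, N9, N2 and C8, and it is fused to the old one.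

Now follow the forecaster. It reasoned that two new bonds made from a charge-separated dipole and a triple bond should release a great deal of energy. The forecaster concluded that the transition state should lie early on the path. The forecaster expected both new bonds to be still long at that point. It expected C8-C6 to be somewhat more advanced than N9-C1. And how high should the barrier be? The forecaster reasoned that the dipole was a stabilised, cyclic one and that the alkyne lacked a conjugating activator. The forecaster judged the carbonate too remote to push the barrier in either direction. It expected the entropic cost of bringing two molecules together to add a further penalty in free energy.

Now open the calculation, and take the geometry in turn. The optimised transition state has C8-C6 measuring 2.20 Å at the transition state. The forecast of 2.20 Å for C8-C6 proved exactly right, which counts as a hit. Next, the bond from the negatively charged nitrogen: the same structure has N9-C1 measuring 2.23 Å. The forecast of 2.40 Å for N9-C1 proved 0.17 Å too long. For scale, the path ends with C8-C6 measuring 1.52 Å at the product end of the path and N9-C1 measuring 1.38 Å.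

A word on terms before the next question: by bond order is meant the Wiberg bond order in the IAO basis, by charge the IAO charge, at B3LYP-D3(BJ)/def2-SVP. How far have the new bonds come at the saddle point? The bond order of C8-C6 at the transition state, 0.33, and that of N9-C1, 0.28, are about the same. The two old bonds, meanwhile, show a C8-N2 bond order of 1.41 at the transition state and a C6-C1 bond order of 2.50. The path runs in one stage, and the calculation assigns it a synchronicity of 0.87 at the transition state. Now set each new bond against its whole journey: C8-C6 stands at 33% of its change in bond order at the transition state, and N9-C1 stands at 25% of its change in bond order. Taking the pair as one, the two forming bonds have made 29% of their change in bond order on average. Where on the path does that place the saddle point? The blind forecast that the transition state would be early holds: the transition state is early.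

What about charge passing between the molecules? Partner A has given up 0.05 e of charge at the transition state, and partner B has taken up 0.05 e of charge at the transition state. Which orbital pairing stands closer in energy? The gap from the HOMO of partner A to the LUMO of partner B at B3LYP-D3(BJ)/def2-SVP, 6.5 eV, is larger than the gap from the HOMO of partner B to the LUMO of partner A at B3LYP-D3(BJ)/def2-SVP, 6.0 eV.

Let us turn to the energies, and here the level is ωB97M-V/def2-TZVP//B3LYP-D3(BJ)/def2-SVP in the gas phase, the energies are given in free energy (low modes after Grimme, 1 atm) and a barrier is counted from the separated molecules, unless something else is named. For the step as a whole the calculation arrives at a reaction energy of -42.7 kcal/mol at ωB97M-V/def2-TZVP//B3LYP-D3(BJ)/def2-SVP in the gas phase, in free energy (low modes after Grimme, 1 atm), between the separate, relaxed molecules of the two sides. What does it cost to bend the two partners into shape, and what comes back? The 11.7 kcal/mol of electronic energy to distort partner A, the 11.2 kcal/mol of electronic energy to distort partner B and the electronic interaction energy of -20.2 kcal/mol between them add up to the barrier of 2.7 kcal/mol in electronic energy above the separated molecules at B3LYP-D3(BJ)/def2-SVP in the gas phase. Now the quantity you have been waiting for: the climb comes out as a 23.1 kcal/mol barrier at ωB97M-V/def2-TZVP//B3LYP-D3(BJ)/def2-SVP in the gas phase, in free energy (low modes after Grimme, 1 atm), above the separated molecules. The blind forecast of 27.0 kcal/mol for the barrier in free energy (low modes after Grimme, 1 atm) above the separated molecules at ωB97M-V/def2-TZVP//B3LYP-D3(BJ)/def2-SVP in the gas phase proved 3.9 kcal/mol too high.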